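A: The forecaster thought of ring size on seeing `CC[C@H](N)C(C)=O` drawn beside `C/C=C/N` and `CC=O`. The reacting atoms close a ring of four, and the forecaster reasoned that a hydrogen handed over within so small a ring should overlap poorly.

B: Let me read the drawing for myself. With labels the reactant is `C[C:1](=O)[C@@H:7](N)[CH2:3]C`. C7 carries the amino group and is bonded to both C1 and C3. C1 is the carbonyl carbon. H3 sits on C3.

A: Yes. C3-H3 breaks and C1-H3 forms. C7-C1 breaks, and C7-C3 rises to a double bond.

B: What did the forecaster make of the substituents?

A: The forecaster argued that H3 would leave C3 with the character of a hydride, drawn by the carbonyl carbon. It reasoned that C7 would then be short of electrons and that the amino group should help there, but it mistook the carbon, since a departing hydride would leave that shortage on C3. The forecaster thought the methyl group on C3 would support the growing alkene as well. It expected these effects to ease the barrier but held that the small ring would still keep the cost large.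

B: And the look of the saddle point?

A: The forecaster expected a transition state close to the products in character. It pictured H3 closer to C1 than to C3, and it expected C7-C1 to be strongly stretched.

B: Then the geometry comes before any energy. What does the saddle point look like?

A: The calculation gives lengths of 1.23 Å for C1-H3 and 1.68 Å for C3-H3 and 1.75 Å for C7-C1 at the transition state.

B: Lengths are one yardstick. How are bond orders defined in this case?

A: For that, charges are IAO charges and bond orders are Wiberg bond orders in the IAO basis, at B3LYP-D3(BJ)/def2-SVP on the data set's geometries. On the hydrogen, C1-H3 has made 70% of its change in bond order at the transition state, and C3-H3 has made 77% of its change in bond order.

B: And the carbon-carbon bond that has to go?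

A: There, C7-C1 has made 32% of its change in bond order. The calculation also gives a C7-C3 bond order of 1.15.

B: An overall figure?

A: As an average, the three forming and breaking bonds have made 60% of their change in bond order on average. The calculation adds a synchronicity of 0.77 at the transition state.

B: Now the energies. Under which convention?

A: For the energies, what follows is electronic energy at B3LYP-D3/TZVP in the gas phase wherever nothing else is named, with each barrier counted from the reactant as the data set optimised it on its own. The energies are the RGD1 data set's own, at B3LYP-D3/TZVP; the set assigned the saddle point to this reaction with a trained classifier and reports no path followed from it at a DFT level; bond orders and charges are ours, at B3LYP-D3(BJ)/def2-SVP on the data set's geometries.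

B: How high is the climb?

A: The calculation gives a barrier of 76.2 kcal/mol in electronic energy at B3LYP-D3/TZVP in the gas phase (above the reactant as the data set optimised it on its own).

B: And the balance between the two sides?

A: It gives a reaction energy of 22.9 kcal/mol in electronic energy at B3LYP-D3/TZVP in the gas phase (between the molecules of the two sides, each as the data set optimised it on its own). For the back reaction it gives a reverse barrier of 53.3 kcal/mol in electronic energy at B3LYP-D3/TZVP in the gas phase (above the separate products, each as the data set optimised it on its own).

B: Then the guesses, one at a time. The barrier?

A: On the barrier, the blind forecast of 64.0 kcal/mol for the barrier in electronic energy at B3LYP-D3/TZVP in the gas phase (above the reactant as the data set optimised it on its own) came out 12.2 kcal/mol too low.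

B: The new bond to hydrogen?

A: On that distance, the blind forecast of 1.38 Å for C1-H3 at the transition state came out 0.15 Å too long, which counts as a hit.

B: The breaking carbon-carbon bond?

A: On that one, the forecast of 2.15 Å for C7-C1 came out 0.40 Å too long.

B: And the position of the saddle point?

A: On its position, the blind forecast that the transition state would be late does not hold: this is a central transition state.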